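`C[S@@H+:9][Si-:2](c1cc(F)cc(F)c1)c1cc(F)cc(F)c1`

Study note, one hydrogen shift. Start with the neighbours of the reacting atoms. Si2 carries two aryl rings, each with two fluorine atoms, and a formal minus charge. Right next to it, S9 carries a methyl group, H9 and a formal plus charge. The drawn step:

`C[S@@H+:9][Si-:2](c1cc(F)cc(F)c1)c1cc(F)cc(F)c1>>C[S:9][SiH:2](c1cc(F)cc(F)c1)c1cc(F)cc(F)c1`

As drawn, from left to right, this step is a shift of a hydrogen from sulfur to silicon in the Lewis adduct of a silylene with a single thiol molecule, the second half of the insertion into the S-H bond, computed in the gas phase.

Reading the two sides against each other, Si2-H9 forms and S9-H9 breaks. H9 has to cross between two atoms that are directly bonded to each other. The Si2-S9 link is drawn single on both sides. In the product, Si2 has four bonds, S9 has two, and both formal charges are gone. The methyl group and the aryl rings stay where they are.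

Open questions for later me: what do the two bonds to H9 look like at the saddle point, how far has each come, and what happens to the link between Si2 and S9? Where does charge go during the crossing? How high is the barrier, and where does the step end?

Distances first. The ends of the path give the reference values, with S9-H9 measuring 1.35 Å at the reactant end of the path and Si2-H9 measuring 1.49 Å at the product end of the path. The saddle point shows lengths of 1.68 Å for Si2-H9 and 1.60 Å for S9-H9 at the transition state.

For progress I need a definition: the bond orders are of Wiberg's kind, in the IAO basis and the charges are IAO charges. The optimised saddle point has a bond order of 0.50 for Si2-H9 at the transition state and a bond order of 0.46 for S9-H9. In terms of progress, Si2-H9 has made 56% of its change in bond order, and S9-H9 has made 55% of its change in bond order. At the transition state, Si2-H9 and S9-H9 are about equally far along. Its position on the path is plain too: the transition state is central, and the path has a single stage. The link between the two heavy atoms has a bond order of 0.72 for Si2-S9 at the transition state.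

Now the charges, each beside its starting value. Si2 starts with a charge of 0.28 e on Si2 at the reactant end of the path and reaches a charge of 0.48 e on Si2 at the transition state. S9 starts with a charge of 0.20 e on S9 at the reactant end of the path and reaches a charge of -0.03 e on S9 at the transition state. H9, the atom in transit, starts with a charge of 0.10 e on H9 at the reactant end of the path and reaches a charge of 0.06 e on H9 at the transition state.

Last come the energies. For the convention, unless something else is named, barriers are counted from the minimum at the reactant end of the path and given in electronic energy, in the gas phase, at B3LYP-D3(BJ)/def2-SVP. The crossing costs a 14.3 kcal/mol barrier in electronic energy above the minimum at the reactant end of the path at B3LYP-D3(BJ)/def2-SVP in the gas phase. The step closes with a -45.8 kcal/mol reaction energy in electronic energy between the minima at the two ends of the path at B3LYP-D3(BJ)/def2-SVP in the gas phase.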